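`N#Cc1ccc([N:5]=[N+:1]=[N-:9])cc1.C/[CH:3]=[CH:4]/C=O`

I start with the ring. Five atoms take part: N5, N1 and N9 of the azide, C3 and C4 of the alkene. The azide is `N#Cc1ccc([N:5]=[N+:1]=[N-:9])cc1`, an aryl azide with a cyano group on the far side of the benzene ring. The alkene is `C/[CH:3]=[CH:4]/C=O`; C3 carries the methyl group, C4 carries the aldehyde group. N5 is the nitrogen bonded to the aryl ring, N9 is the terminal one.

Now the bonds. N5-C3 forms. N9-C4 forms. That closes the ring of `C[C@@H:3]1[N:5](c2ccc(C#N)cc2)[N:1]=[N:9][C@H:4]1C=O`. C3-C4 drops to a single bond, and so does N5-N1. In the transition state the aldehyde carbonyl group is s-cis to the reacting C3-C4 double bond.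

What do I want to know? How high is the barrier? And which barrier do I mean, in which kind of energy, counted from where? I fix a convention before anything else: the level is ωB97M-V/def2-TZVP//B3LYP-D3(BJ)/def2-SVP in the gas phase and the energies are given in electronic energy, unless something else is named; a barrier is counted from the separated molecules.

In that convention the saddle point has a barrier in electronic energy above the separated molecules at ωB97M-V/def2-TZVP//B3LYP-D3(BJ)/def2-SVP in the gas phase that comes to 18.6 kcal/mol. That is my reference number.

Next I walk through the kinds of energy, one at a time. Zero-point energy comes in, and I obtain a barrier in electronic energy with zero-point energy above the separated molecules at ωB97M-V/def2-TZVP//B3LYP-D3(BJ)/def2-SVP in the gas phase that comes to 19.8 kcal/mol. The thermal terms come in, and the result is a barrier in enthalpy above the separated molecules at ωB97M-V/def2-TZVP//B3LYP-D3(BJ)/def2-SVP in the gas phase that comes to 19.3 kcal/mol. Then the free energy, where the same saddle point carries a barrier in free energy (harmonic, 1 atm) above the separated molecules at ωB97M-V/def2-TZVP//B3LYP-D3(BJ)/def2-SVP in the gas phase that comes to 32.3 kcal/mol. How large is that last move on the geometry level itself? There, going from electronic energy to free energy (harmonic, 1 atm) at B3LYP-D3(BJ)/def2-SVP in the gas phase raises the barrier, counted from the separated molecules, by 13.6 kcal/mol.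

The low modes can be treated in another way. With that treatment the computed value is a barrier in free energy (low modes after Grimme, 1 atm) above the separated molecules at ωB97M-V/def2-TZVP//B3LYP-D3(BJ)/def2-SVP in the gas phase that comes to 33.4 kcal/mol.

Then the standard state. The standard state of a free energy is the reference concentration or pressure at which every species is taken, and for dissolved species the usual choice is one mole per litre. With the harmonic modes and that choice I read a barrier in free energy (harmonic, 1 M) above the separated molecules at ωB97M-V/def2-TZVP//B3LYP-D3(BJ)/def2-SVP in the gas phase that comes to 30.4 kcal/mol.

Now the other question. From where do I count? There is a second starting point to try. For it the calculation finds a barrier in electronic energy above the complex of the two partners at ωB97M-V/def2-TZVP//B3LYP-D3(BJ)/def2-SVP in the gas phase that comes to 22.4 kcal/mol. The free energy from the same zero is a barrier in free energy (harmonic, 1 atm) above the complex of the two partners at ωB97M-V/def2-TZVP//B3LYP-D3(BJ)/def2-SVP in the gas phase that comes to 25.8 kcal/mol.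

How far apart do the two zeros lie on the geometry level? The optimised structures say that counted from the complex of the two partners the barrier in electronic energy at B3LYP-D3(BJ)/def2-SVP in the gas phase is 5.5 kcal/mol higher than counted from the separated molecules. Keep basis-set superposition in mind: with a double-zeta basis, partners that sit close use each other's basis functions, so the complex and the saddle point both come out a few kcal/mol too low relative to the separated molecules.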